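The groups at the reacting atoms can be read straight off the drawing: `C[Si](C)(C)C[C:4](=[CH2:1])[CH-:6][N+:3]#[C:7]C>>C[Si](C)(C)C[C:4]1=[CH:6][N:3]=[C:7](C)[CH2:1]1`. As drawn, from left to right, this step is a 1,5-electrocyclisation of a C-vinyl nitrile ylide. In the reactant, C4 carries a trimethylsilylmethyl group and is double-bonded to C1, a terminal methylene carbon with two hydrogens. C4 is also joined to C6, which has one hydrogen and the formal negative charge. C6 is bonded to N3, which has the formal positive charge, and N3 is triple-bonded to C7, which carries a methyl group. These five atoms form an open chain with C1 and C7 at its two ends. C7-C1 forms, and this new bond closes a five-membered ring of C1, C4, C6, N3 and C7. C4-C1 drops to a single bond, and C6-C4 rises to a double bond. C7-N3, triple in the reactant, is a double bond in the product. The formal charges on C6 and N3 are gone in the product, and C1 is now a ring methylene carbon between C4 and C7. In this class one molecule passes through the saddle point; its barriers here are measured from the reactant at its lowest located minimum, at B3LYP-D3(BJ)/def2-SVP, gas phase, on that level's own geometries and harmonic frequencies. The energy that vibrations keep at absolute zero, the zero-point energy, differs between starting point and saddle point: that difference is added to the electronic barrier. This step's barrier goes from 14.1 kcal/mol in electronic energy to 13.7 kcal/mol with zero-point energy: by -0.4 kcal/mol. 73 of this class's steps give a median correction of -0.5 kcal/mol; their middle four fifths span -0.6 kcal/mol to -0.3 kcal/mol; the step told here lies inside that range. Taking 0.5 kcal/mol off the electronic barrier of each of these steps gave the one with zero-point energy to within 0.2 kcal/mol in at least four cases in five: the margin to keep. What the median correction gives here, 13.6 kcal/mol, misses the computed 13.7 kcal/mol by 0.1 kcal/mol: inside the margin.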